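Start with the alkene: in `C[C:2](CC#N)=[CH2:8]`, C2 carries a methyl group and a cyanomethyl group, and C8 is a bare methylene end. In the other member a second methyl group takes the place of the cyanomethyl group: `C[C:2](C)=[CH2:8]`. The oxidant in both is `Fc1cc(F)cc([C:7](=[O:6])[O:9][OH:4])c1`, where O4 carries H4 and sits on O9, and O6 is the carbonyl oxygen on C7. Drawn whole for the cyanomethyl member, the reaction is `C[C:2](CC#N)=[CH2:8].Fc1cc(F)cc([C:7](=[O:6])[O:9][OH:4])c1>>C[C@:2]1(CC#N)[CH2:8][O:4]1.Fc1cc(F)cc([C:7]([OH:6])=[O:9])c1`. C8-O4 and C2-O4 form, H4-O6 forms, and O4-H4 and O4-O9 break. In the alkene, C2-C8 drops to a single bond, and on the acid side, O9-C7 rises to a double bond and C7-O6 drops to a single bond. The varied group stands on C2, an atom that forms a new bond to O4. The cyano group sits one methylene away from C2.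

The forecaster reasoned that the peroxy acid would act as an electrophile. It expected the barrier to hang mainly on how electron-rich the double bond was. It thought the methyl group would help the attack of the oxygen as a mild donor. It reasoned that the cyano group would pull density away from C2 and the pi bond through the methylene. The forecaster expected the methyl member to have the lower barrier, and it guessed a size for the gap.

Unless something else is named, an energy here is an electronic energy at ωB97M-V/def2-TZVP on geometries from B3LYP-D3(BJ)/def2-SVP in the gas phase and a barrier is counted from the separated molecules. The blind forecast that the methyl member would have the lower barrier holds: the barrier in electronic energy above the separated molecules at ωB97M-V/def2-TZVP//B3LYP-D3(BJ)/def2-SVP in the gas phase for the methyl member, 18.8 kcal/mol, is lower than that for the cyanomethyl member, 22.1 kcal/mol. On the size of the gap, the blind forecast of 2.5 kcal/mol for the gap by which the methyl member would lie below the other, both barriers taken in electronic energy above the separated molecules at ωB97M-V/def2-TZVP//B3LYP-D3(BJ)/def2-SVP in the gas phase, came out 0.8 kcal/mol too small, which counts as a hit. Between the two members, the barrier in electronic energy above the separated molecules at ωB97M-V/def2-TZVP//B3LYP-D3(BJ)/def2-SVP in the gas phase of the cyanomethyl member lies 3.3 kcal/mol above that of the methyl member.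

Now the transition states. Bond orders are Wiberg bond orders in the IAO basis, at B3LYP-D3(BJ)/def2-SVP. The varied group stands on C2. The next bonds to ask about are C2-O4 at that carbon and C8-O4 at the methylene end. For the cyanomethyl member, C8-O4 and C2-O4 are about equally far along at the transition state of the cyanomethyl member.

Turning to O4-H4, at the transition state of the cyanomethyl member, O4-H4 is less advanced than C2-O4, and at the transition state of the methyl member, O4-H4 is less advanced than C2-O4. For the peroxide bond, at the transition state of the cyanomethyl member, O4-H4 is less advanced than O4-O9, and O4-O9 is further along than O4-H4 at the transition state of the methyl member. At the carbonyl oxygen, at the transition state of the cyanomethyl member, C8-O4 is further along than H4-O6, and C8-O4 is further along than H4-O6 at the transition state of the methyl member. The peroxide bond can be set against H4-O6 as well: at the transition state of the cyanomethyl member, O4-O9 is further along than H4-O6, and O4-O9 is further along than H4-O6 at the transition state of the methyl member.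

Side by side, the two members are about the same in the mean share of their change in bond order that the several forming and breaking bonds have made, the share of its change in bond order that C8-O4 has made, the share of its change in bond order that C2-O4 has made, the share of its change in bond order that H4-O6 has made, the share of its change in bond order that O4-H4 has made, the share of its change in bond order that O4-O9 has made and the synchronicity, all at the transition state. On the position along the path, the transition state is early in both members. At the end of the step, the reaction energy in electronic energy between the separate, relaxed molecules of the two sides at ωB97M-V/def2-TZVP//B3LYP-D3(BJ)/def2-SVP in the gas phase for the methyl member, -52.4 kcal/mol, and that for the cyanomethyl member, -52.3 kcal/mol, are about the same. On the geometry level alone, the barrier in electronic energy above the separated molecules at B3LYP-D3(BJ)/def2-SVP in the gas phase for the methyl member, 8.6 kcal/mol, is lower than that for the cyanomethyl member, 11.1 kcal/mol.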